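`CC(=O)N(C)[C@@H:8]1[CH2:10][C@H:3]2[CH:9]=[CH:11][C@@H:7]1[CH:1]=[CH:5]2`

What happens to the bonds C3-C10 and C7-C8 in this step: `CC(=O)N(C)[C@@H:8]1[CH2:10][C@H:3]2[CH:9]=[CH:11][C@@H:7]1[CH:1]=[CH:5]2>>CC(=O)N(C)[CH:8]=[CH2:10].[cH:3]1[cH:9][cH:11][cH:7][cH:1][cH:5]1`?

The step drawn here, read from left to right, is a retro-Diels-Alder loss of an alkene from a bicyclooctadiene to an arene.

C3-C10 and C7-C8 are the two bonds that break, and no pair of atoms unbonded in the reactant ends up bonded on the product side. The reactant, `CC(=O)N(C)[C@@H:8]1[CH2:10][C@H:3]2[CH:9]=[CH:11][C@@H:7]1[CH:1]=[CH:5]2`, is a single bicyclic molecule with C3 and C7 as its bridgeheads, linked by three two-carbon bridges: C9-C11, C1-C5 and C8-C10. As drawn, C9-C11 and C1-C5 are double bonds and C8-C10 is a single bond. The product side holds two molecules. C8 and C10 make up the alkene `[CH2:10]=[CH:8]N(C)C(C)=O`, in which C8-C10 rises to a double bond. The other six carbons, C3, C9, C11, C7, C1 and C5, make up the ring of benzene, `[cH:3]1[cH:9][cH:11][cH:7][cH:1][cH:5]1`. In that ring C3-C9, C3-C5, C11-C7 and C7-C1 gain double-bond character, while C9-C11 and C1-C5 become ring bonds of the arene. C8 bears the nitrogen of an amide group, and that nitrogen also carries a methyl group and an acetyl group. C10 is an unsubstituted methylene, and C3 and C7 each bear one hydrogen. C3, C7 and C8 are drawn as stereocentres in the reactant, and on the product side no stereocentre is drawn.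

Each reaction energy is the difference between the separate, relaxed molecules of the two sides: what the product side has, less what the reactant side has; the geometries, the harmonic frequencies and the energies all come from one level, B3LYP-D3(BJ)/def2-SVP in the gas phase; in this class one molecule becomes two; each species counts as an ideal gas at 1 atm, 298.15 K. This step's reaction energy is -12.2 kcal/mol in electronic energy and -27.5 kcal/mol in free energy: a correction of -15.3 kcal/mol. -13.0 kcal/mol is the entropy term by itself: splitting one molecule into two trades vibration for translation and rotation; beside the entropy term stands -2.3 kcal/mol of zero-point energy and thermal enthalpy. Whatever the class, over 8,144 computed steps in which one molecule becomes two, the largest with 24 non-hydrogen atoms, -15.1 kcal/mol is the median correction, and from -17.1 kcal/mol to -13.3 kcal/mol lie four in five; without a class to go by, the estimate is the electronic reaction energy less 15.1 kcal/mol, give or take 2.0 kcal/mol. That margin comes from the steps counted, most of which lose a small molecule, and does not hold for every class: many steps that split a molecule take off about 18 kcal/mol. For the 149 steps counted in this class alone the correction has a median of -16.5 kcal/mol and spans -17.0 kcal/mol to -15.8 kcal/mol in four cases of five; the step told here stands over that range. With the class known, take 16.5 kcal/mol off a further step's electronic reaction energy to get the one in free energy, with a margin of 0.7 kcal/mol, that range's farthest reach from its median; what the margin covers is the correction's spread, not the error of a reaction energy. On this step the coarser rule gives -27.3 kcal/mol against -27.5 kcal/mol computed: 0.2 kcal/mol apart, inside the coarser rule's margin of 2.0 kcal/mol. The class's rule on this step: -12.2 kcal/mol less 16.5 kcal/mol gives -28.7 kcal/mol, 1.2 kcal/mol from the computed -27.5 kcal/mol, outside the class's margin of 0.7 kcal/mol; of the two the rule by the count of molecules lands nearer.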